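`Fc1cccc([C@@H:8]([CH:5]=[CH2:6])[O:7][C:1](C(F)(F)F)=[NH:9])c1`

A: Six atoms make up the ring: N9, C1, O7, C8, C5 and C6, in that order around it. The step as drawn is `Fc1cccc([C@@H:8]([CH:5]=[CH2:6])[O:7][C:1](C(F)(F)F)=[NH:9])c1>>Fc1cccc(/[CH:8]=[CH:5]\[CH2:6][NH:9][C:1](C(F)(F)F)=[O:7])c1`.

B: Which bonds change around that ring?

A: N9-C6 forms and O7-C8 breaks. C1-O7 rises to a double bond and N9-C1 drops to a single bond. On the other side, C8-C5 rises to a double bond and C5-C6 drops to a single bond. The trifluoromethyl group stands on C1 at both ends, and the fluorinated benzene ring stands on C8.

The step drawn here, read from left to right, is a [3,3]-sigmatropic rearrangement of an allylic imidate to an amide (the Overman type).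

B: So there is one saddle point. How high is it above the reactant? How far does that figure move when the geometries stay fixed and only the energy method changes? What does a continuum medium do to it? And where does the path end?

A: Start with the reference. What follows is electronic energy at ωB97M-V/def2-TZVP on geometries from B3LYP-D3(BJ)/def2-SVP in the gas phase, with each barrier counted from the reactant at its lowest located minimum, wherever nothing else is named. The path computed for this step runs through the chair saddle point. For this rearrangement the calculation finds a barrier that comes to 36.9 kcal/mol in electronic energy above the reactant at its lowest located minimum at ωB97M-V/def2-TZVP//B3LYP-D3(BJ)/def2-SVP in the gas phase.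

B: And the other methods, on those same structures?

A: Level after level on the same structures (the saddle point and the minima on both sides, from B3LYP-D3(BJ)/def2-SVP), the barrier in electronic energy above the reactant at its lowest located minimum in the gas phase reads 30.4 kcal/mol at B3LYP-D3(BJ)/def2-SVP, 32.7 kcal/mol at B3LYP/6-31G(d), 37.3 kcal/mol at M06-2X/6-311+G(d,p), 35.4 kcal/mol at ωB97X-D/6-311+G(d,p) and 36.9 kcal/mol at ωB97M-V/def2-TZVP.

B: Take each one against the method that produced the geometries.

A: Going from B3LYP-D3(BJ)/def2-SVP to B3LYP/6-31G(d)//B3LYP-D3(BJ)/def2-SVP, in electronic energy in the gas phase, raises the barrier, counted from the reactant at its lowest located minimum, by 2.3 kcal/mol. The next comparison is this: going from B3LYP-D3(BJ)/def2-SVP to M06-2X/6-311+G(d,p)//B3LYP-D3(BJ)/def2-SVP, in electronic energy in the gas phase, raises the barrier, counted from the reactant at its lowest located minimum, by 6.9 kcal/mol. For the remaining functional, going from B3LYP-D3(BJ)/def2-SVP to ωB97X-D/6-311+G(d,p)//B3LYP-D3(BJ)/def2-SVP, in electronic energy in the gas phase, raises the barrier, counted from the reactant at its lowest located minimum, by 5.0 kcal/mol.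

B: Now the continuum media. What happens with the toluene models?

A: At B3LYP-D3(BJ)/def2-SVP, in electronic energy, a conductor-like polarizable continuum model of toluene in place of the gas phase lowers the barrier, counted from the reactant at its lowest located minimum, by 1.7 kcal/mol. With the second model of that medium, at B3LYP-D3(BJ)/def2-SVP, in electronic energy, the SMD (solvation model based on density) continuum model of toluene in place of the gas phase lowers the barrier, counted from the reactant at its lowest located minimum, by 1.9 kcal/mol.

B: And with the acetonitrile models?

A: At B3LYP-D3(BJ)/def2-SVP, in electronic energy, a conductor-like polarizable continuum model of acetonitrile in place of the gas phase lowers the barrier, counted from the reactant at its lowest located minimum, by 3.2 kcal/mol. The second model of that medium gives this: at B3LYP-D3(BJ)/def2-SVP, in electronic energy, the SMD (solvation model based on density) continuum model of acetonitrile in place of the gas phase lowers the barrier, counted from the reactant at its lowest located minimum, by 3.7 kcal/mol.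

B: Where does the step lead, then, once the amide stands at the far end?

A: The geometry method shows a reaction energy that comes to -22.0 kcal/mol in electronic energy between the minima at the two ends of the path at B3LYP-D3(BJ)/def2-SVP in the gas phase. The reference method shows a reaction energy that comes to -17.8 kcal/mol in electronic energy between the minima at the two ends of the path at ωB97M-V/def2-TZVP//B3LYP-D3(BJ)/def2-SVP in the gas phase.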